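Two hydrogens on one end of the ylide, one hydrogen on its other end, and a methyl group and an aryl ring on the alkyne: these are what sit at the reacting atoms in `[CH:5]#[N+:6][CH2-:8].C[C:9]#[C:4]c1cccc(C(F)(F)F)c1>>C[C:9]1=[C:4](c2cccc(C(F)(F)F)c2)[CH2:8][N:6]=[CH:5]1`.

As drawn, from left to right, this step is a 1,3-dipolar cycloaddition of a nitrile ylide to an alkyne.

The ylide `[CH:5]#[N+:6][CH2-:8]` is a chain of three heavy atoms. N6 stands in the middle and carries the formal positive charge. C5 is one end: it bears a single hydrogen and is triply bonded to N6. C8 is the other end, a methylene carbon with the formal negative charge. The alkyne `C[C:9]#[C:4]c1cccc(C(F)(F)F)c1` has no hydrogen on either triple-bond carbon. C9 bears the methyl group and C4 bears the aryl ring, and that ring carries a trifluoromethyl group meta to C4.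

Two bonds form in this step. C5-C9 joins the ylide end that has one hydrogen to the alkyne carbon with the methyl group, and C8-C4 joins the methylene end to the alkyne carbon with the aryl ring. C9-C4 drops from a triple to a double bond. The new ring in `CC1=C(c2cccc(C(F)(F)F)c2)CN=C1` has five members, four carbons and one nitrogen. It holds a carbon-carbon double bond that carries the methyl group and the aryl ring, and a carbon-nitrogen double bond at the carbon with the single hydrogen. The formal charges are gone.

Both barriers are electronic energies in the gas phase, counted from the complex of the two partners, on geometries from B3LYP-D3(BJ)/def2-SVP. This step's barrier is 14.9 kcal/mol at B3LYP/def2-SVP and 13.1 kcal/mol at B3LYP-D3(BJ)/def2-SVP: it moves by -1.8 kcal/mol. Over 42 steps of the class, computed alike, that change has a median of -1.7 kcal/mol; its middle eight tenths run from -2.8 kcal/mol to -0.5 kcal/mol: this step lies inside that span. The barrier at B3LYP/def2-SVP with the class's median added came within 1.2 kcal/mol of the barrier at B3LYP-D3(BJ)/def2-SVP in eight of ten or more of these steps: allow for as much on a next step of the class. Left as it stands, this step's 14.9 kcal/mol at B3LYP/def2-SVP lies 1.8 kcal/mol from its barrier at B3LYP-D3(BJ)/def2-SVP; the class's median added gives a sum of 13.2 kcal/mol, 0.1 kcal/mol away: within the allowance. This step is itself among the 42 steps counted.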